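A: How high is the barrier of this step, and how far does the number differ from one level of theory to another?

B: The bonds that have to be made are two, in `C[C:8]([CH:9]=[CH2:1])=[CH2:6].C[C:3](C=O)=[CH2:4]>>C[C:8]1=[CH:9][CH2:1][CH2:4][C@@:3](C)(C=O)[CH2:6]1`: C1-C4 and C6-C3. Among the drawn bonds, none breaks outright; C1-C9, C8-C6 and C4-C3 each drop to a single bond, and C9-C8 rises to a double bond. C8 keeps its methyl group, C3 carries a methyl and a formyl group, and in the product the atoms C8, C9, C1, C4, C3 and C6 make a six-membered ring.

As drawn, from left to right, this step is a Diels-Alder reaction.

At the saddle point of this step the reacting atoms form a ring of six atoms, and the shape is endo, with the formyl group s-cis to the reacting C4-C3 double bond. That saddle point and the minima on both sides were optimised at B3LYP-D3(BJ)/def2-SVP; every other level is a single point on those geometries. So what barrier belongs to the level of the optimisation? What does each single point give for the same saddle point, and what for the reaction energy? And how far does each barrier lie from the first one?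

The setting, unless another is named: electronic energy, B3LYP-D3(BJ)/def2-SVP, the gas phase, with a barrier measured from the separated molecules. For the step, the calculation gives an 11.4 kcal/mol barrier at B3LYP-D3(BJ)/def2-SVP in the gas phase, in electronic energy, above the separated molecules.

Now the single points. Changing the basis set alone brings a 15.8 kcal/mol barrier at B3LYP-D3(BJ)/def2-TZVP//B3LYP-D3(BJ)/def2-SVP in the gas phase, in electronic energy, above the separated molecules. A second functional, on the basis set of the optimisation, comes out with a 15.4 kcal/mol barrier at ωB97X-D/def2-SVP//B3LYP-D3(BJ)/def2-SVP in the gas phase, in electronic energy, above the separated molecules. That functional on another basis set gives a 17.8 kcal/mol barrier at ωB97X-D/6-311+G(d,p)//B3LYP-D3(BJ)/def2-SVP in the gas phase, in electronic energy, above the separated molecules. A third functional closes the series with a 19.3 kcal/mol barrier at ωB97M-V/def2-TZVP//B3LYP-D3(BJ)/def2-SVP in the gas phase, in electronic energy, above the separated molecules.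

Now the reaction energies, in the same order. The level of the optimisation stands at a -42.2 kcal/mol reaction energy at B3LYP-D3(BJ)/def2-SVP in the gas phase, in electronic energy, between the separate, relaxed molecules of the two sides. The change of basis set brings a -34.3 kcal/mol reaction energy at B3LYP-D3(BJ)/def2-TZVP//B3LYP-D3(BJ)/def2-SVP in the gas phase, in electronic energy, between the separate, relaxed molecules of the two sides. The second functional comes out with a -50.2 kcal/mol reaction energy at ωB97X-D/def2-SVP//B3LYP-D3(BJ)/def2-SVP in the gas phase, in electronic energy, between the separate, relaxed molecules of the two sides, and on its other basis set with a -44.6 kcal/mol reaction energy at ωB97X-D/6-311+G(d,p)//B3LYP-D3(BJ)/def2-SVP in the gas phase, in electronic energy, between the separate, relaxed molecules of the two sides. The third functional gives a -43.5 kcal/mol reaction energy at ωB97M-V/def2-TZVP//B3LYP-D3(BJ)/def2-SVP in the gas phase, in electronic energy, between the separate, relaxed molecules of the two sides.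

Back to the barrier, with each single point set beside the level of the optimisation. Take the change of basis set alone: from B3LYP-D3(BJ)/def2-SVP to B3LYP-D3(BJ)/def2-TZVP//B3LYP-D3(BJ)/def2-SVP the barrier, counted from the separated molecules, rises by 4.4 kcal/mol; both barriers are in electronic energy in the gas phase. For the second functional on the basis set of the optimisation, from B3LYP-D3(BJ)/def2-SVP to ωB97X-D/def2-SVP//B3LYP-D3(BJ)/def2-SVP the barrier, counted from the separated molecules, rises by 4.0 kcal/mol; both barriers are in electronic energy in the gas phase. On its other basis set, from B3LYP-D3(BJ)/def2-SVP to ωB97X-D/6-311+G(d,p)//B3LYP-D3(BJ)/def2-SVP the barrier, counted from the separated molecules, rises by 6.4 kcal/mol; both barriers are in electronic energy in the gas phase. And for the third functional, from B3LYP-D3(BJ)/def2-SVP to ωB97M-V/def2-TZVP//B3LYP-D3(BJ)/def2-SVP the barrier, counted from the separated molecules, rises by 7.9 kcal/mol; both barriers are in electronic energy in the gas phase.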